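What sits at the reacting atoms of the ester `C[C@@H:9](C1CC1)[CH2:4][O:1][CH:7]=[O:8]`? C9 carries a methyl group, a cyclopropyl group, the hydrogen H9 and the methylene carbon C4. C4 is bonded to O1, the ester oxygen of the formate group, and C7 bears one hydrogen and the carbonyl oxygen O8.

What does the drawing turn this ester into? The step as drawn is `C[C@@H:9](C1CC1)[CH2:4][O:1][CH:7]=[O:8]>>C[C:9](C1CC1)=[CH2:4].[O:1]=[CH:7][OH:8]`.

As drawn, from left to right, this step is an ester pyrolysis (syn elimination of an acid from a carboxylic or carbonic ester).

What stands on the product side? `[CH2:4]=[C:9](C)C1CC1` is an alkene with a methylene end at C4, and `O=CO` is formic acid.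

Which bonds are new and which are gone? H9-O8 forms as H9 passes from C9 to O8, while H9-C9 breaks and C4-O1 breaks. C9-C4 rises to a double bond.

What becomes of the two oxygens? O1-C7 rises to a double bond, and C7-O8 drops to a single bond. O1 is the carbonyl oxygen of the acid, and O8 is its hydroxyl oxygen.

A reaction energy is the difference between the separate, relaxed molecules of the two sides; the comparison is of electronic energies in the gas phase; both levels are run on one set of geometries, from B3LYP-D3(BJ)/def2-SVP.

From B3LYP-D3(BJ)/def2-SVP to B3LYP-D3(BJ)/def2-TZVP this step's reaction energy goes from 18.7 kcal/mol to 13.5 kcal/mol: a shift of -5.2 kcal/mol.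

In this class, with 220 steps counted, the shift has a median of -5.3 kcal/mol, eight of ten from -6.3 kcal/mol to -4.7 kcal/mol; this step, one of those counted, lies inside that span.

Given a further step of the class, the estimate of the reaction energy at B3LYP-D3(BJ)/def2-TZVP is the value at B3LYP-D3(BJ)/def2-SVP less 5.3 kcal/mol, allowing 1.0 kcal/mol, as far as that span reaches from the median; what the margin covers is the shift's spread among the counted steps, not the error of either level.

Applied to this step, the rule turns 18.7 kcal/mol into 13.4 kcal/mol (less 5.3 kcal/mol), where B3LYP-D3(BJ)/def2-TZVP gives 13.5 kcal/mol, 0.1 kcal/mol away, inside the margin.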